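`CC(=O)[CH:6]([OH:8])[CH:2]=[C:7]=O`

Look at the ring in which everything happens: four atoms, C7, C2, C6 and O8. In the reactant `CC(=O)[CH:6]([OH:8])[CH:2]=[C:7]=O` three of the ring's edges are already bonds. O8 is the hydroxyl oxygen on C6, C6 is bonded to C2, and C2 is double-bonded to C7, the carbon that also carries the terminal oxygen. The fourth edge is open. Now set the product beside it: `CC(=O)/[CH:6]=[CH:2]/[C:7](=O)[OH:8]`. What has changed? C7-O8 forms, and C6-O8 breaks. The hydroxyl group keeps its hydrogen and sits on C7 in the product, where it is part of a carboxylic acid group. C7-C2 drops to a single bond, and C2-C6 rises to a double bond. What sits next to the ring? C6 carries an acetyl group and a hydrogen, C2 a hydrogen, and these stay where they are on both sides.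

So you have two questions for the saddle point. How long are the two carbon-oxygen contacts there, and how far has each bond changed?

On the lengths, C6-O8 at the transition state, 1.92 Å, is longer than C7-O8, 1.76 Å. Before we speak of bond orders, a word on terms: by bond order is meant the Wiberg bond order in the IAO basis, by charge the IAO charge, at B3LYP-D3(BJ)/def2-SVP on the data set's geometries. The oxygen is held on both sides, with a bond order of 0.53 for C7-O8 at the transition state and a bond order of 0.50 for C6-O8. On how far each has come: C7-O8 has made 49% of its change in bond order, and C6-O8 has made 50% of its change in bond order. And the carbon edges of the ring? The calculation gives a bond order of 1.37 for C7-C2 and a bond order of 1.28 for C2-C6. Does the oxygen carry charge while it is shared between two carbons? The calculation gives -0.51 e on O8, next to 0.47 e on C7. Which side does this picture look like? By the bond orders, the saddle point is central.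

Now you can ask about heights, and for that you need the convention: energies are given in electronic energy at B3LYP-D3/TZVP in the gas phase, unless something else is named, and a barrier is counted from the reactant as the data set optimised it on its own. The energies are the RGD1 data set's own, at B3LYP-D3/TZVP; the set assigned the saddle point to this reaction with a trained classifier and reports no path followed from it at a DFT level; bond orders and charges are ours, at B3LYP-D3(BJ)/def2-SVP on the data set's geometries. How high is the climb? The calculation gives a barrier of 47.9 kcal/mol in electronic energy at B3LYP-D3/TZVP in the gas phase (above the reactant as the data set optimised it on its own). How do the two sides compare? Between them the calculation gives a reaction energy of -24.3 kcal/mol in electronic energy at B3LYP-D3/TZVP in the gas phase (between the molecules of the two sides, each as the data set optimised it on its own). And the way back, with the hydroxyl group returned to C6? For that the calculation gives a reverse barrier of 72.2 kcal/mol in electronic energy at B3LYP-D3/TZVP in the gas phase (above the product as the data set optimised it on its own).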